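Look at the two structures with me, with nothing but the drawing to go on. The reactant is `C[C:2]([O:4][C@H:7](c1ccccn1)[CH:6]=[CH2:8])=[CH2:5]` and the product is `C[C:2](=[O:4])[CH2:5][CH2:8]/[CH:6]=[CH:7]/c1ccccn1`. The forecaster thought at once of a sigmatropic shift of an allyl vinyl ether running through one cyclic event. You can follow the drawing yourself. O4 joins an isopropenyl piece, C2 and C5, to an allyl piece, C7, C6 and C8. The O4-C7 bond breaks and the C5-C8 bond forms. C2-O4 rises to a double bond, and so does C7-C6. C5-C2 drops to a single bond, and C6-C8 drops to a single bond too. The reacting atoms close a ring of six atoms at the transition state, in the chair shape.

What did the forecaster make of the substituents? It reasoned that the methyl group on C2 would stabilise positive charge building on that carbon as the carbon-oxygen bond gives way. It reasoned that the pyridyl ring on C7 would conjugate with the allyl piece and stabilise the transition state. The barrier was therefore expected to come out below that of an unsubstituted allyl vinyl ether, with the cost of organising the chair counted in. The forecaster argued that the ring on C7 would push the transition state toward a dissociative character. The breaking carbon-oxygen bond was expected to be appreciably stretched while the new carbon-carbon bond would still be long. Both bonds were expected to stand about midway, and the forecaster concluded that the transition state should be central in spite of the energy released.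

Now to the calculation, geometry to begin with. How long is the bond that gives way? The optimised saddle point has an O4-C7 distance of 1.93 Å at the transition state, against an O4-C7 distance of 1.42 Å at the reactant end of the path. On this bond, the blind forecast of 2.05 Å for O4-C7 at the transition state is 0.12 Å longer than the calculated value and counts as a hit. And the bond being made? The same structure shows a C5-C8 distance of 2.52 Å, and the path ends with a C5-C8 distance of 1.54 Å at the product end of the path. The blind forecast of 2.30 Å for C5-C8 at the transition state is 0.22 Å shorter than the calculated value.

You need a convention next for the energy: the level is B3LYP-D3(BJ)/def2-SVP in the gas phase and the energies are given in free energy (low modes after Grimme, 1 M), unless something else is named; a barrier is counted from the reactant at its lowest located minimum. How high is the climb? The calculation finds a barrier of 23.6 kcal/mol in free energy (low modes after Grimme, 1 M) above the reactant at its lowest located minimum at B3LYP-D3(BJ)/def2-SVP in the gas phase. For this height, the blind forecast of 25.0 kcal/mol for the barrier in free energy (low modes after Grimme, 1 M) above the reactant at its lowest located minimum at B3LYP-D3(BJ)/def2-SVP in the gas phase lies 1.4 kcal/mol over the calculated value and counts as a hit.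

How far have the two bonds come at that point? A word on the measure: bond orders are Wiberg bond orders in the IAO basis and charges are IAO charges. In these terms O4-C7 stands at 55% of its change in bond order at the transition state, and C5-C8 stands at 23% of its change in bond order. On average the two forming and breaking bonds stand at 39% of their change in bond order. As for where the saddle point lies on the path, the blind forecast that the transition state would be central does not hold: this is an early transition state.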